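On seeing `COC(=O)C[N+:2](=[CH2:5])[O-:3].COC[CH:4]=[CH2:6]>>COC[C@@H:4]1[O:3][N:2](CC(=O)OC)[CH2:5][CH2:6]1`, the forecaster thought of a ring of five atoms closing. As drawn, from left to right, this step is a 1,3-dipolar cycloaddition of a nitrone to an alkene. Partner A is `[CH2:5]=[N+:2]([O-:3])CC(=O)OC`, which bears N2, O3 and C5, and partner B is `[CH2:6]=[CH:4]COC`, which bears C4 and C6. As drawn, N2 bears the positive charge and O3 the negative one, C5 is a methylene end, C4 carries the methoxymethyl group and C6 is the unsubstituted end of the alkene. Two bonds form, C5-C6 and O3-C4. What has to be known about such a step? How high the barrier stands, how long each new bond is at the saddle point, and how far along the path that point lies.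

The forecaster reasoned that the ester group and the methoxymethyl group would perturb the partners only mildly. It reasoned that counting from the complex would raise the barrier somewhat. The forecaster expected C4 to bear developing positive character better than C6. It thought that O3 should be the more nucleophilic end of the dipole. The forecaster concluded that C5-C6 should be the more advanced bond at the transition state and that O3-C4 should lag. The forecaster judged that the saddle point should be early, with long forming bonds.

Is there a saddle point of the kind that picture needs? The transition state is exo, and the calculation characterises it by a single imaginary frequency of 390i cm-1. The path has a single stage.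

How long is the carbon-carbon contact at that point? The optimised structure has a C5-C6 distance of 2.17 Å at the transition state. The forecast of 2.18 Å for C5-C6 was 0.01 Å too long, which counts as a hit. And the carbon-oxygen contact? The same structure has an O3-C4 distance of 2.17 Å. The forecast of 2.36 Å for O3-C4 was 0.19 Å too long. A length means little without its end point, and the finished ring supplies one, with a C5-C6 distance of 1.55 Å at the product end of the path and an O3-C4 distance of 1.44 Å.

How far along the path does the saddle point stand? Bond orders can speak to that, once their meaning is fixed: charges are IAO charges and bond orders are Wiberg bond orders in the IAO basis, at B3LYP-D3(BJ)/def2-SVP. The calculation has a C5-C6 bond order of 0.40 at the transition state and an O3-C4 bond order of 0.31. The bonds already present in the partners carry a C5-N2 bond order of 1.36, a C6-C4 bond order of 1.54 and an N2-O3 bond order of 1.22. Measured against the two ends of the path, C5-C6 has made 39% of its change in bond order, and O3-C4 has made 32% of its change in bond order. The two forming bonds have made 36% of their change in bond order on average. The blind forecast that the transition state would be early holds: the saddle point is early.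

Energies come next, and a sceptic wants their terms settled beforehand: what follows is electronic energy at ωB97M-V/def2-TZVP on geometries from B3LYP-D3(BJ)/def2-SVP in the gas phase, with each barrier counted from the complex of the two partners, wherever nothing else is named. What does it cost to bend each partner into its saddle-point shape? Here the electronic distortion energy of partner A at B3LYP-D3(BJ)/def2-SVP in the gas phase, 14.4 kcal/mol, is larger than that of partner B, 6.9 kcal/mol. What comes back once the two partners meet in those shapes? The calculation gives an electronic interaction energy of -17.4 kcal/mol between the two distorted partners at the transition state at B3LYP-D3(BJ)/def2-SVP in the gas phase. The 14.4 kcal/mol of electronic energy to distort partner A, the 6.9 kcal/mol of electronic energy to distort partner B and the electronic interaction energy of -17.4 kcal/mol between them add up to the barrier of 3.9 kcal/mol in electronic energy above the separated molecules at B3LYP-D3(BJ)/def2-SVP in the gas phase.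

What separates the two ends of the path? The computed answer is a reaction energy that comes to -33.0 kcal/mol in electronic energy between the minima at the two ends of the path at ωB97M-V/def2-TZVP//B3LYP-D3(BJ)/def2-SVP in the gas phase.

One question remains, the climb from the complex of the two partners. The calculation puts it at a 14.0 kcal/mol barrier in electronic energy above the complex of the two partners at ωB97M-V/def2-TZVP//B3LYP-D3(BJ)/def2-SVP in the gas phase. The blind forecast of 17.5 kcal/mol for the barrier in electronic energy above the complex of the two partners at ωB97M-V/def2-TZVP//B3LYP-D3(BJ)/def2-SVP in the gas phase was 3.5 kcal/mol too high.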